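In `C[C:4](=[O:9])[C@H:2](c1ccccn1)[SiH:3](C)C>>C/[C:4]([O:9][SiH:3](C)C)=[CH:2]\c1ccccn1`, C2 carries a dimethylsilyl group, a pyridine ring and one hydrogen, and it stands next to the ketone carbon C4. The step drawn here, read from left to right, is a 1,3-shift of a silyl group from carbon to oxygen. The reactant is a methyl ketone with the silyl group on its alpha carbon: C4 bears a methyl group and the doubly bonded oxygen O9, and its third bond runs to C2. As drawn, C2 is a stereocentre with four different groups on it: the hydrogen, the pyridine ring, Si3 and the carbonyl carbon C4. The pyridine ring is attached through the ring carbon next to its nitrogen, and that nitrogen takes no part in any bond that changes. Si3 bears two methyl groups and one hydrogen, and all three stay on it through the step. The hydrogen on C2 and the methyl group on C4 also stay where they are. The reacting atoms make up the chain Si3, C2, C4, O9, with Si3 and O9 at its two ends. Four bonds change along this chain. Si3-C2 breaks and Si3-O9 forms, so the silyl group ends up on oxygen. C2-C4 rises to a double bond, and C4-O9 drops to a single bond. The product is a silyl enol ether: O9 now links C4 to Si3, and C2 is a doubly bonded carbon bearing its hydrogen and the pyridine ring, its stereocentre gone. Electronic energies in the gas phase, barriers from the reactant at its lowest located minimum; both levels on geometries from B3LYP-D3(BJ)/def2-SVP. At B3LYP-D3(BJ)/def2-SVP this step's barrier is 27.0 kcal/mol, at B3LYP-D3(BJ)/def2-TZVP 25.9 kcal/mol: a move by -1.1 kcal/mol. For that change the class's median is -1.6 kcal/mol over 118 steps computed alike; eight of ten lie between -2.1 kcal/mol and -1.2 kcal/mol; this step lies over the upper end of that span. For a next step of this class computed alike: add the class's median to the barrier at B3LYP-D3(BJ)/def2-SVP and allow for 0.5 kcal/mol: in eight of ten or more of these steps the sum lay that near the barrier at B3LYP-D3(BJ)/def2-TZVP. For this step too the sum came within the allowance: 25.4 kcal/mol, 0.5 kcal/mol from its barrier at B3LYP-D3(BJ)/def2-TZVP; that allowance is the span's longer side: a step can lie beyond the nearer end of the span and within the allowance; taken as it is, the barrier at B3LYP-D3(BJ)/def2-SVP misses that at B3LYP-D3(BJ)/def2-TZVP by 1.1 kcal/mol; this step is itself among the 118 steps counted.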